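Which bonds are made and broken in `C[C@@H:7]1[O:2][CH:5]=[C:9]1C1OCCO1>>C/[CH:7]=[C:9](\C1OCCO1)[CH:5]=[O:2]`, and what barrier does this step have?

The step drawn here, read from left to right, is a four-electron ring opening of a 2H-oxete.

O2-C7 has to break, and that is the sole bond lost; the other changes lie in bonds already present: O2-C5 rises to a double bond, C9-C7 rises to a double bond, and C5-C9 drops to a single bond. The reactant holds a four-membered ring of O2, C5, C9 and C7, with O2 as the ring oxygen between C5 and C7 and a double bond joining C5 and C9. C7 carries a methyl group and a hydrogen and is a stereocentre as drawn. C5 carries a hydrogen. C9 carries a dioxolane ring, attached through the carbon that lies between that ring's two oxygens. The product is an open-chain unsaturated aldehyde with C5 as the aldehyde carbon. Across its C9-C7 double bond, the methyl group and the dioxolane ring are drawn on the same side, and the aldehyde group on the other.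

Barriers are told in electronic energy, at B3LYP-D3(BJ)/def2-SVP; the structures are the gas-phase ones throughout, and a solvent model is laid on them in single-point calculations; every barrier is taken from the reactant at its lowest located minimum. This step's barrier stands at 22.9 kcal/mol in the gas phase and at 21.8 kcal/mol in a conductor-like polarizable continuum model of acetonitrile, and the shift is -1.1 kcal/mol. Among the steps counted for the class, 318 in all, the median of the shifts is -1.7 kcal/mol, and -2.4 kcal/mol to -0.8 kcal/mol is the span of eight in ten; this step is one of the counted; it lies within that span. Should a further step of the class come up, to get the barrier in the conductor-like model of acetonitrile, take 1.7 kcal/mol off the one in the gas phase; the margin on that is 0.9 kcal/mol, the farthest that the span runs from its median; the margin speaks of the shift alone and leaves open whether the continuum model is right; with 0.9 kcal/mol of margin on 1.7 kcal/mol, eight cases of ten share the sign of the shift, while its size runs from -2.4 kcal/mol to -0.8 kcal/mol. Carried out on this step, the rule gives 22.9 kcal/mol less 1.7 kcal/mol, that is 21.2 kcal/mol; the barrier computed in the conductor-like model of acetonitrile is 21.8 kcal/mol, a distance of 0.6 kcal/mol, inside the margin; the barrier in the gas phase, left as it is, lies 1.1 kcal/mol from the value computed in the conductor-like model of acetonitrile.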